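`O=[C:6]=[C:2](Cl)Cl.CC[C:7]#[C:9]CC(=O)OC`

Two bonds have to be made, C2-C9 and C6-C7, and both close a ring: `O=[C:6]=[C:2](Cl)Cl.CC[C:7]#[C:9]CC(=O)OC>>CC[C:7]1=[C:9](CC(=O)OC)[C:2](Cl)(Cl)[C:6]1=O`. C2-C6 drops to a single bond. C7-C9, drawn triple on the left, is drawn double on the right. The product is a four-membered ring that carries a ketone. The step drawn here, read from left to right, is a [2+2] cycloaddition of a ketene with an alkyne to a cyclobutenone. Partner A is `O=[C:6]=[C:2](Cl)Cl`, which bears C2 and C6, and partner B is `CC[C:7]#[C:9]CC(=O)OC`, which bears C7 and C9.

Now look at what sits on the reacting atoms. C6 carries the oxygen and C2 carries the two chlorines. C7 has an ethyl group, and C9 has a methylene group that leads on to the ester group. The two alkyne carbons are therefore different, and so are the two ketene carbons. That leaves me with some plain questions. Do the two new bonds grow at one pace, or does one of them run ahead? Where on the way from reactants to product does the transition state lie?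

The optimised transition state has C2-C9 at 2.79 Å and C6-C7 at 1.79 Å at the transition state. For comparison, the finished ring has a C2-C9 distance of 1.51 Å at the product end of the path and a C6-C7 distance of 1.49 Å. The bond orders are of Wiberg's kind, in the IAO basis and the charges are IAO charges, at B3LYP-D3(BJ)/def2-SVP. Bond orders give the same kind of snapshot: the calculation has a C2-C9 bond order of 0.09 at the transition state and a C6-C7 bond order of 0.49. At the transition state, C2-C9 is less advanced than C6-C7. The two forming bonds have made 29% of their change in bond order on average at the transition state, and this is an early transition state.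

Which partner gives electrons to the other? Partner B has given up 0.32 e of charge at the transition state. The frontier orbitals can be read the same way: the gap from the HOMO of partner B to the LUMO of partner A at B3LYP-D3(BJ)/def2-SVP, 4.3 eV, is smaller than the gap from the HOMO of partner A to the LUMO of partner B at B3LYP-D3(BJ)/def2-SVP, 6.7 eV.

What does it cost to bend each partner into shape, and what comes back once they touch? Unless the sentence names something else, read every energy as electronic energy at ωB97M-V/def2-TZVP on geometries from B3LYP-D3(BJ)/def2-SVP in the gas phase and every barrier as measured from the separated molecules. The electronic distortion energy of partner B at B3LYP-D3(BJ)/def2-SVP in the gas phase, 7.5 kcal/mol, is smaller than that of partner A, 25.9 kcal/mol. Against those costs stands an electronic interaction energy of -29.0 kcal/mol between the two distorted partners at the transition state at B3LYP-D3(BJ)/def2-SVP in the gas phase. The 25.9 kcal/mol of electronic energy to distort partner A, the 7.5 kcal/mol of electronic energy to distort partner B and the electronic interaction energy of -29.0 kcal/mol between them add up to the barrier of 4.4 kcal/mol in electronic energy above the separated molecules at B3LYP-D3(BJ)/def2-SVP in the gas phase.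

How much does the height of this step depend on the method? With the saddle point and the minima on both sides kept as optimised at B3LYP-D3(BJ)/def2-SVP, the barrier in electronic energy above the separated molecules in the gas phase comes to 4.4 kcal/mol at B3LYP-D3(BJ)/def2-SVP, 3.2 kcal/mol at B3LYP-D3(BJ)/6-31G(d), 8.5 kcal/mol at B3LYP-D3(BJ)/def2-TZVP, 13.2 kcal/mol at ωB97X-D/def2-TZVP and 11.8 kcal/mol at ωB97M-V/def2-TZVP.

Where does the step end once the ring is closed? The calculation finishes with a -59.2 kcal/mol reaction energy in electronic energy between the separate, relaxed molecules of the two sides at ωB97M-V/def2-TZVP//B3LYP-D3(BJ)/def2-SVP in the gas phase.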